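`C/[N:6]=[N+:7](\C)[N-:4]c1cccc(F)c1.[CH:3]#[CH:9]`

Reading the groups off the drawing: N6 carries a methyl group, N7 in the middle of the chain carries a second methyl group, and N4 carries a phenyl ring with a fluorine meta to the ring carbon attached to N4. The other molecule has nothing on its reacting atoms except hydrogen: C3 and C9 each hold one.

The nitrogen molecule, `C/[N:6]=[N+:7](\C)[N-:4]c1cccc(F)c1`, is an open chain of three nitrogens, running N6, N7, N4. As drawn, a double bond joins N6 to N7, a single bond joins N7 to N4, N7 holds a formal positive charge and N4 a formal negative charge. Its partner, `[CH:3]#[CH:9]`, is ethyne, with a triple bond between C3 and C9.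

The whole change as drawn: `C/[N:6]=[N+:7](\C)[N-:4]c1cccc(F)c1.[CH:3]#[CH:9]>>C[N:6]1[N:7](C)[N:4](c2cccc(F)c2)[CH:9]=[CH:3]1`. N6-C3 forms and N4-C9 forms in the same step, so each end of the nitrogen chain takes one carbon of ethyne. N6-N7 drops to a single bond, and C3-C9 drops from a triple to a double bond.

The product, `C[N:6]1[N:7](C)[N:4](c2cccc(F)c2)[CH:9]=[CH:3]1`, is a neutral five-membered ring of three nitrogens and two carbons. Going round it: N6, N7, N4, C9, C3, and back to N6. Each group stays on the atom that carried it. The methyl groups sit on N6 and N7, and the fluorinated phenyl ring sits on N4, which is bonded to C9. C3 and C9 each keep their hydrogen and are now the ring's carbon-carbon double bond, with C3 bonded to N6.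

36 reactions that we have computed ourselves make up a card of this reaction's class: each, as drawn, a 1,3-dipolar cycloaddition of an azimine to an alkyne, each with a path that joins its two ends; all of them pair an azimine with an internal alkyne or ethyne. The level is ωB97M-V/def2-TZVP//B3LYP-D3(BJ)/def2-SVP in the gas phase, the energies are electronic, and a barrier counts from the separated molecules. The card's barriers have a median of 13.7 kcal/mol; eight of ten lie between 8.0 kcal/mol and 21.5 kcal/mol. How far such an estimate carries, the members show: left out in turn and given the median of the others, they are missed by 3.5 kcal/mol on the mean; for 53% of them the estimate lies within two kcal/mol. This reaction's own estimate, made without it, is 13.5 kcal/mol. The barrier from the calculation itself is 16.0 kcal/mol. That lies inside the span of the card's middle eight tenths. At 2.5 kcal/mol too low, the estimate's miss is smaller than the card's mean error of 3.5 kcal/mol. At the saddle point, for N6-C3 eight of ten of the card's reactions have 2.08 Å to 2.20 Å, the card estimates 2.16 Å, and the calculation gives 2.04 Å; for N4-C9 eight of ten of the card's reactions have 2.12 Å to 2.22 Å, the card estimates 2.19 Å, and the calculation gives 2.24 Å. As judged by how far its bonds have changed, the saddle point is early.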